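`CO[C@H:6]1[C:5](=O)[CH:2]=[C:8]1c1ccc(C#N)cc1>>CO/[CH:6]=[C:8](/c1ccc(C#N)cc1)[CH:2]=[C:5]=O`

`CO[C@@H:6]1[C:5](=O)[CH:2]=[C:8]1O[Si](C)(C)C>>CO/[CH:6]=[C:8](/O[Si](C)(C)C)[CH:2]=[C:5]=O`

Read from left to right, both reactions drawn here are of one class: each is an electrocyclic ring opening of a cyclobutenone to a vinylketene.

The 4-cyanophenyl member and the trimethylsiloxy member share the same ring and the same atoms on it, apart from one group. Each starting molecule is a ring of four carbons that holds a ketone and one carbon-carbon double bond. Going round the ring, C5 is the ketone carbon, C2 carries one hydrogen and is double-bonded to C8, and C6 carries a methoxy group and one hydrogen and is bonded to both C8 and C5.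

In both reactions the ring bond C5-C6 breaks, and no new bond joins two atoms that were apart. C5-C2 rises to a double bond, C8-C6 rises to a double bond, and C2-C8 drops to a single bond.

The group that changes sits on C8. In the 4-cyanophenyl member, C8 carries a benzene ring with a cyano group on the position opposite the attachment. In the trimethylsiloxy member, C8 carries an oxygen bonded to a silicon with three methyl groups. C8 is neither end of the breaking bond, but it stands directly next to C6, which is one end of it.

Each product is an open-chain vinylketene. C5 is the ketene end and carries the former ketone oxygen, C6 at the other end carries the methoxy group, and C2 and C8 lie between them.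

For either member a barrier is the height above the reactant at its lowest located minimum; the geometries come from B3LYP-D3(BJ)/def2-SVP for both kinds of energy, the harmonic frequencies from the same level; the barriers are given at B3LYP-D3(BJ)/def2-SVP, in the gas phase, all of them; no lower barrier is named where the two lie within 1.0 kcal/mol; a zero-point-corrected energy holds the electronic energy and the zero-point energy of the harmonic vibrations.

The barriers in electronic energy are 32.8 kcal/mol for the 4-cyanophenyl member and 35.2 kcal/mol for the trimethylsiloxy member, a gap of 2.4 kcal/mol with the 4-cyanophenyl member as the lower.

The 4-cyanophenyl member comes to a barrier of 30.9 kcal/mol in the zero-point-corrected energy, the trimethylsiloxy member to one of 33.1 kcal/mol: the 4-cyanophenyl member has the lower barrier, by 2.2 kcal/mol.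

The barriers move by -1.9 kcal/mol for the 4-cyanophenyl member and by -2.1 kcal/mol for the trimethylsiloxy member between electronic energy and the zero-point-corrected energy; with its sign, as the trimethylsiloxy member's barrier less the 4-cyanophenyl member's, the gap reads +2.4 kcal/mol and then +2.2 kcal/mol: a move of 0.2 kcal/mol.

Across 350 counted pairs of 307 reactions in this class, a single barrier moves by a median of 1.7 kcal/mol, the gap of a pair by a median of 0.1 kcal/mol, signs left aside; eight of ten gaps stay within 0.2 kcal/mol; counted over the 237 pairs whose gap is called in electronic energy: the same order in the zero-point-corrected energy in 230, the other order in none, too close to call in 7; this pair is one of those counted.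

Turning to a further pair of the class, the estimate of the gap in the zero-point-corrected energy is the gap in electronic energy, to within 0.2 kcal/mol in eight cases of ten; the barriers themselves move at least twice as far: 1.7 kcal/mol in the median against 0.1 kcal/mol; these numbers leave aside how near the harmonic treatment comes to the truth.

The gap of this pair moves by 0.2 kcal/mol, which lies within the 0.2 kcal/mol that covers eight cases of ten; the pair's order holds: the 4-cyanophenyl member has the lower barrier in electronic energy and in the zero-point-corrected energy.

How often such an estimate holds was counted on some computed cases of the class; for further cases it may hold less often.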